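`C[C:8](C)=[S+:4][O-:7].CC[C:6](C(=O)OC)=[CH2:3]`

Bonds to make, C8-C3 and O7-C6, in this reaction: `C[C:8](C)=[S+:4][O-:7].CC[C:6](C(=O)OC)=[CH2:3]>>CC[C@@:6]1(C(=O)OC)[O:7][S:4][C:8](C)(C)[CH2:3]1`. The step drawn here, read from left to right, is a 1,3-dipolar cycloaddition of a sulfine (a thiocarbonyl oxide) to an alkene. The sulfine is `C[C:8](C)=[S+:4][O-:7]`: C8 carries two methyl groups and a double bond to S4, S4 carries a formal positive charge, and O7, bonded to S4, carries a formal negative charge. The alkene is `[CH2:3]=[C:6](CC)C(=O)OC`: C3 is a methylene end, double-bonded to C6, and C6 carries an ethyl group and the methoxycarbonyl group. The new bond C8-C3 joins the carbon end of the dipole to the methylene end, and the new bond O7-C6 joins the oxygen end of the dipole to the substituted alkene carbon. C8-S4 drops to a single bond. C3-C6 drops to a single bond. What is new in the product `CC[C@:6]1(C(=O)OC)[CH2:3][C:8](C)(C)[S:4][O:7]1` is a ring of five atoms, in which S4 carries no formal charge and C6 is a stereocentre bearing O7, C3, the ethyl group and the ester group. Measured from the separated molecules, the two barriers share one level, B3LYP-D3(BJ)/def2-SVP in the gas phase, which also gave geometries and harmonic frequencies; in this class two molecules meet at the saddle point. Zero-point energy is what a molecule's vibrations keep at absolute zero; a barrier takes in its change from starting point to saddle point. With zero-point energy the barrier of this step reads 6.9 kcal/mol, in electronic energy 5.4 kcal/mol: they differ by the correction, +1.5 kcal/mol. Among 491 steps of this class the correction runs from +1.3 kcal/mol to +1.8 kcal/mol in four cases of five, with +1.5 kcal/mol as its median; the step told here lies inside that range. A margin of 0.3 kcal/mol around the electronic barrier plus 1.5 kcal/mol took in at least four in five of these steps: keep it for a further step. On this step the rule predicts 6.9 kcal/mol, the calculation finds 6.9 kcal/mol, 0.0 kcal/mol away, inside the margin. The def2-SVP basis is too small for the bonds of oxidised sulfur. B3LYP-D3(BJ)/def2-SVP puts this step's electronic barrier too low: on the same geometries ωB97M-V/def2-TZVP gives 16.8 kcal/mol.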